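Two events define this rearrangement of `Fc1ccc([C@H:8]([O:7][CH:4]=[CH2:9])[CH:5]=[CH2:3])cc1`: C9-C3 forms, and O7-C8 breaks. The remaining four bonds of the reacting skeleton are redrawn around these. C4-O7 rises to a double bond and C8-C5 rises to a double bond, while C9-C4 drops to a single bond and C5-C3 drops to a single bond. The vinyl ether and the allyl unit share O7 and C8, so the terminal methylene carbons C9 and C3 can meet within one molecule. The product `Fc1ccc(/[CH:8]=[CH:5]/[CH2:3][CH2:9][CH:4]=[O:7])cc1` is an aldehyde whose new alkene carbon C8 carries the fluorophenyl ring. At the saddle point the reacting atoms form a ring of six atoms, in the boat shape.

How high does this saddle point lie above the reactant? And does the answer depend on which kind of energy is quoted? One stationary point can carry several numbers, each correct within its own definition, and the present case allows them to be set side by side.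

A convention is needed at this point: what follows is electronic energy at ωB97M-V/def2-TZVP on geometries from B3LYP-D3(BJ)/def2-SVP in the gas phase wherever nothing else is named, with each barrier counted from the reactant at its lowest located minimum. The starting figure for the boat saddle point is a barrier in electronic energy above the reactant at its lowest located minimum at ωB97M-V/def2-TZVP//B3LYP-D3(BJ)/def2-SVP in the gas phase that comes to 35.0 kcal/mol.

The vibrational corrections come next, one kind at a time. According to the frequency analysis, going from electronic energy to electronic energy with zero-point energy at B3LYP-D3(BJ)/def2-SVP in the gas phase lowers the barrier, counted from the reactant at its lowest located minimum, by 1.7 kcal/mol. The corrected quantity is then a barrier in electronic energy with zero-point energy above the reactant at its lowest located minimum at ωB97M-V/def2-TZVP//B3LYP-D3(BJ)/def2-SVP in the gas phase that comes to 33.3 kcal/mol.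

The enthalpy of activation is the difference in enthalpy between the saddle point and the reactant, that is, the electronic energy difference supplemented by zero-point and thermal contributions of both structures. For this step the computed value is a barrier in enthalpy above the reactant at its lowest located minimum at ωB97M-V/def2-TZVP//B3LYP-D3(BJ)/def2-SVP in the gas phase that comes to 33.2 kcal/mol.

What does the step to free energy do? With all modes treated harmonically, going from electronic energy to free energy (harmonic, 1 atm) at B3LYP-D3(BJ)/def2-SVP in the gas phase lowers the barrier, counted from the reactant at its lowest located minimum, by 1.6 kcal/mol. This yields a barrier in free energy (harmonic, 1 atm) above the reactant at its lowest located minimum at ωB97M-V/def2-TZVP//B3LYP-D3(BJ)/def2-SVP in the gas phase that comes to 33.4 kcal/mol.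

The standard state is a further choice. For this rearrangement of one molecule, the calculation returns a barrier in free energy (harmonic, 1 M) above the reactant at its lowest located minimum at ωB97M-V/def2-TZVP//B3LYP-D3(BJ)/def2-SVP in the gas phase that comes to 33.4 kcal/mol.

The last choice concerns how the low modes enter the free energy. With that treatment, going from electronic energy to free energy (low modes after Grimme, 1 atm) at B3LYP-D3(BJ)/def2-SVP in the gas phase lowers the barrier, counted from the reactant at its lowest located minimum, by 1.5 kcal/mol. The calculation then arrives at a barrier in free energy (low modes after Grimme, 1 atm) above the reactant at its lowest located minimum at ωB97M-V/def2-TZVP//B3LYP-D3(BJ)/def2-SVP in the gas phase that comes to 33.5 kcal/mol.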